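The bonds to be made and broken are named by the labels of `[CH2:3]=[N+:5]=[N-:8].CC(C)[C:2]#[CH:9]>>CC(C)[C:2]1=[CH:9][N:8]=[N:5][CH2:3]1`. The step drawn here, read from left to right, is a 1,3-dipolar cycloaddition of a diazo compound to an alkyne. C3-C2 and N8-C9 are the two new bonds on the product side, and no bond between two atoms is gone entirely. The molecules on the left are diazomethane, whose chain runs from C3 through N5 to N8, with a formal positive charge on N5 and a formal negative charge on N8, and a terminal alkyne, whose triple bond C2-C9 carries an isopropyl group on C2 and a hydrogen on C9. In the product, C3-N5 drops to a single bond and C2-C9 is a double bond. The one molecule on the right is a neutral five-membered ring of C2, C9, N8, N5 and C3, with its two adjacent nitrogens joined by a double bond and its methylene carbon C3 lying between N5 and C2. The energies are electronic, in the gas phase; a reaction energy is the difference between the separate, relaxed molecules of the two sides; both levels are run on one set of geometries, from B3LYP-D3(BJ)/def2-SVP. At B3LYP-D3(BJ)/def2-SVP this step's reaction energy is -54.2 kcal/mol; at B3LYP-D3(BJ)/def2-TZVP it is -49.2 kcal/mol; that is a shift of +5.0 kcal/mol. Within the class, over 479 counted steps, the shift has its median at +5.4 kcal/mol; +4.5 kcal/mol to +7.5 kcal/mol holds eight of ten; among those counted, this step lies inside that span. For a further step of this class, the estimate of the reaction energy at B3LYP-D3(BJ)/def2-TZVP is the value at B3LYP-D3(BJ)/def2-SVP plus 5.4 kcal/mol, with a margin of 2.1 kcal/mol, that span's farthest reach from its median; the margin is on the shift between the two levels alone, not on how accurate either level is. On this step: -54.2 kcal/mol plus 5.4 kcal/mol gives -48.8 kcal/mol; at B3LYP-D3(BJ)/def2-TZVP the calculation gives -49.2 kcal/mol; 0.4 kcal/mol apart, inside the margin.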